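The molecule is drawn here: `CN(C)[CH2:10][c:9]1ccc[cH:6][c:4]1-[c:3]1[c:5]2n(n[cH:8]1)c(-c1cccc(NC(=O)c3cccc(C(F)(F)F)c3)c1)cc[n:2]2`. The walk starts at the trifluoromethyl group on the far benzene ring. An amide joins that ring through its carbonyl carbon to a second benzene ring, which holds the amide nitrogen. This second ring is bonded to the six-membered ring of a fused bicycle, which contains N2 and shares an edge with a five-membered ring carrying adjacent nitrogens. C3 belongs to the five-membered ring and is bonded to C4 of a third benzene ring, and that bond, C4-C3, is the moving part. The motion is a rotation about the bond between two aromatic rings, by way of the flat form. Around C4-C3, C9 bears a methylene carbon, C6 bears a hydrogen, C5 belongs to a fused ring and C8 bears a hydrogen. The methylene on C9 ends in a dimethylamino group, and H10 is one of its hydrogens, while H8 sits on C8 and H6 on C6. Going through the plane brings C9 past C8 and C6 past C5. The neural network potential OrbMol v2 supplied both geometries and energies.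

The forecaster, seeing only the drawing, took the form with C9 beside C8 as the cheaper of the planar passages, for the bulky side of the benzene ring there met only the small hydrogen on C8. It reasoned that the exterior angles of a five-membered ring splay outward and give more room than a biphenyl offers, and that the hydrogen on C6 even gained a weak attraction to the lone pair of N2. The methylene on C9 still clashed with the hydrogen on C8, it judged, but the amino group could swing perpendicular to the plane and leave only methylene hydrogens pressing there. Splaying bond angles relieved more of the strain, and conjugation between the rings recovered a little energy at planarity. It therefore settled on a moderate barrier, somewhat above that of a simple methyl analogue. For the start it reasoned that the ortho group forced a clear twist, while conjugation and the open five-membered geometry held the rings short of perpendicular. A weak contact between the amine and the hydrogen on C8 also seemed to favour a moderate angle, and it committed to a figure on that basis.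

The potential was fitted to ωB97M-V in def2-TZVPD. Geometry comes first in the answer, then energy. The twist of one ring against the other goes from about 45° at the outset to 4° at the top and to about 75° at the finish. The torsion C9-C4-C3-C5 is 177° at the top. At the outset C4-C3 is 1.47 Å, at the top 1.48 Å, at the finish 1.48 Å. At the outset the angle C4-C3-C8 is 130°, at the top 130°, at the finish 129°. A contact on each side of the bond deserves attention. At the top, where C9 meets C8, H10···H8 is down to 1.98 Å. Where C6 passes C5, the nearest approach is H6···N2 at 2.19 Å. A second flat form, C9 beside C5, was left out. Judgement on the forecast begins with its opening angle. For the twist at the start the guess was 53°, about 8° too wide. The zero is the first minimum, with gas-phase electronic energy, except where stated. The passage from the first minimum costs a barrier of 3.4 kcal/mol in electronic energy. The barrier is that of a single starting conformer. The guess for the barrier in electronic energy, 4.5 kcal/mol, ended up 1.1 kcal/mol too high. The end lies 1.0 kcal/mol above the start in electronic energy. The finish stands behind a barrier of 2.4 kcal/mol in electronic energy for the way back. With thermal terms included, the passage carries a free energy barrier of 4.3 kcal/mol at 298 K (Grimme's treatment of low modes). In free energy at 298 K, end minus start is 0.3 kcal/mol.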